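As drawn, the reacting atoms of `C[n:2]1[n:8][n:5][c:4](-c2ccc(C3OCCO3)o2)[n:7]1>>C[N-:2][N+:7]#[C:4]c1ccc(C2OCCO2)o1.[N:8]#[N:5]` carry two groups: a methyl group on N2 and a furan ring on C4. As drawn, from left to right, this step is a loss of dinitrogen from a 2-substituted tetrazole to a nitrile imine.

The reactant, `C[n:2]1[n:8][n:5][c:4](-c2ccc(C3OCCO3)o2)[n:7]1`, has a five-membered ring of four nitrogen atoms and one carbon atom, and it bears no formal charge. Within that ring, N2 is bonded to N8 and N7, N5 to N8 and C4, and C4 to N7. N5, N7 and N8 carry no substituent. The furan ring is joined to C4 through a carbon next to its oxygen. The other carbon next to that oxygen carries a dioxolane ring, a five-membered ring with two oxygen atoms, attached through the carbon between those oxygens.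

Two molecules stand on the product side. One is `C[N-:2][N+:7]#[C:4]c1ccc(C2OCCO2)o1`, an open chain of N2, N7 and C4, with a formal negative charge on N2 and a formal positive charge on N7. In it, C4-N7 is drawn as a triple bond. The other is dinitrogen, `[N:8]#[N:5]`, made up of N8 and N5 and also drawn with a triple bond.

Two bonds break, C4-N5 and N2-N8. Every bond on the product side joins a pair of atoms already bonded in the reactant. N2, bonded to three atoms in the ring compound, has two partners in the open chain: the methyl carbon and N7. C4 also passes from three partners to two, N7 and the furan carbon.

Electronic energies in the gas phase are used throughout; one set of geometries, optimised at B3LYP-D3(BJ)/def2-SVP, serves both levels; reaction energies are differences between the separate, relaxed molecules of the two sides. This step's reaction energy is 22.0 kcal/mol at M06-2X/def2-TZVP and 25.0 kcal/mol at ωB97M-V/def2-TZVP: the reaction energy shifts by +3.0 kcal/mol. Among the 274 steps counted for this class, shifts run from +3.0 kcal/mol to +5.4 kcal/mol in eight cases of ten, with a median of +3.6 kcal/mol; among those counted, this step lies at the lower end of that span. For a further step in this class, its reaction energy at M06-2X/def2-TZVP plus 3.6 kcal/mol stands for the one at ωB97M-V/def2-TZVP, with a margin of 1.8 kcal/mol, as far as that span reaches from the median; that margin is on the change of level alone. Worked on this step, 22.0 kcal/mol plus 3.6 kcal/mol makes 25.6 kcal/mol; the value computed at ωB97M-V/def2-TZVP is 25.0 kcal/mol; the difference, 0.6 kcal/mol, is inside the margin.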